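Faced with `[CH2:9]=[NH+:4][CH2-:5].CC(C)O[CH:3]=[CH2:6]>>CC(C)O[C@@H:3]1[CH2:5][NH:4][CH2:9][CH2:6]1`, the forecaster reasoned that a dipole with no stabilizing groups on either carbon should be very reactive. As drawn, from left to right, this step is a 1,3-dipolar cycloaddition of an azomethine ylide to an alkene. Partner A is `[CH2:9]=[NH+:4][CH2-:5]`, which bears N4, C5 and C9, and partner B is `[CH2:6]=[CH:3]OC(C)C`, which bears C3 and C6.

What can be read off the drawing before anything else is asked? Partner A holds N4 between two carbon ends: C9 is drawn double to N4, and C5 is the negatively charged end. Partner B holds a double bond between C3 and C6, C3 carries the isopropoxy group through its oxygen, and C6 is a bare methylene end. Two bonds form, C9-C6 and C5-C3, and the product is a five-membered ring of C3, C5, N4, C9 and C6. C9-N4 drops to a single bond, and C6-C3 drops to a single bond. The positive charge on N4 and the negative charge on C5 are gone from the drawn product.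

What has to be settled next is how the two ends of the alkene would differ. The forecaster reasoned that C6 should be the more nucleophilic end. It expected C9-C6 to be the shorter of the two forming bonds at the transition state. The oxygen beside C3 was thought to tolerate charge at that carbon, and the forecaster expected C5-C3 to be the longer forming bond. The forecaster then argued that trading two pi bonds for two sigma bonds, with the charge separation of the dipole neutralized, should release a great deal of energy. It concluded that the transition state should be early and reactant-like. The forecaster guessed a figure for the barrier on these same grounds.

A sceptic begins with the plainest question: is there a saddle point joining the two sides, and how many stages does the path have? The optimised saddle point has a single imaginary frequency of 356i cm-1, and the path has a single stage.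

How long are the forming bonds there? The structure has C9-C6 at 2.37 Å at the transition state. The forecast of 2.22 Å for C9-C6 is 0.15 Å shorter than the calculated value and counts as a hit. The other forming bond stands at C5-C3 at 2.51 Å. The forecast of 2.50 Å for C5-C3 is 0.01 Å shorter than the calculated value and counts as a hit. Side by side, C5-C3 at the transition state, 2.51 Å, is longer than C9-C6, 2.37 Å. For scale, the optimised product has C9-C6 at 1.54 Å at the product end of the path and C5-C3 at 1.56 Å.

A length alone leaves open how much bonding exists at such a distance, and that calls for a second measure. By bond order is meant the Wiberg bond order in the IAO basis, by charge the IAO charge, at B3LYP-D3(BJ)/def2-SVP. The saddle point carries C9-C6 with a bond order of 0.29 at the transition state and C5-C3 with a bond order of 0.25. The bonds of the original frameworks stand there with C9-N4 with a bond order of 1.34, N4-C5 with a bond order of 1.31 and C6-C3 with a bond order of 1.60.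

Where on the path do these values place the saddle point? On average the two forming bonds stand at 25% of their change in bond order, and at the transition state, C9-C6 and C5-C3 are about equally far along. The calculation also assigns a synchronicity of 0.93 at the transition state. The blind forecast that the transition state would be early holds: this is an early transition state.

Which orbital pair, and which direction of charge flow, belongs to this encounter? The gap from the HOMO of partner B to the LUMO of partner A at B3LYP-D3(BJ)/def2-SVP, 6.2 eV, is larger than the gap from the HOMO of partner A to the LUMO of partner B at B3LYP-D3(BJ)/def2-SVP, 5.1 eV. In the same structure, partner A has given up 0.07 e of charge at the transition state, and partner B has taken up 0.07 e of charge at the transition state.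

Energies are the remaining question, and they need a stated convention. What follows is electronic energy with zero-point energy at ωB97M-V/def2-TZVP on geometries from B3LYP-D3(BJ)/def2-SVP in the gas phase, with each barrier counted from the separated molecules, wherever nothing else is named. What does it cost to bring each partner into its shape at the saddle point? The electronic distortion energy of partner B at B3LYP-D3(BJ)/def2-SVP in the gas phase, 5.6 kcal/mol, is smaller than that of partner A, 7.1 kcal/mol. And how strongly do the two bent partners attract each other? The calculation assigns an electronic interaction energy of -11.7 kcal/mol between the two distorted partners at the transition state at B3LYP-D3(BJ)/def2-SVP in the gas phase.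

How much energy separates the two ends of the step? The two sides differ by a reaction energy of -64.6 kcal/mol between the separate, relaxed molecules of the two sides, in electronic energy with zero-point energy at ωB97M-V/def2-TZVP//B3LYP-D3(BJ)/def2-SVP in the gas phase.

That leaves the barrier itself, and a sceptic asks how much its height depends on the method used. With the saddle point and the minima on both sides kept as optimised at B3LYP-D3(BJ)/def2-SVP, the barrier in electronic energy with zero-point energy above the separated molecules in the gas phase comes to 2.5 kcal/mol at B3LYP-D3(BJ)/def2-SVP, 7.1 kcal/mol at B3LYP/6-31G(d), 3.5 kcal/mol at M06-2X/6-311+G(d,p) and 4.5 kcal/mol at ωB97M-V/def2-TZVP. The blind forecast of 8.0 kcal/mol for the barrier in electronic energy with zero-point energy above the separated molecules at ωB97M-V/def2-TZVP//B3LYP-D3(BJ)/def2-SVP in the gas phase lies 3.5 kcal/mol over the calculated value.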